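The forecaster could see the structures, the bonds that change, the level and the medium. It could not see one number of the calculation. Nothing in the drawing gives a height or a distance, so those had to come from reasoning alone.

The step as drawn: `COC(=O)[C:9]1=[C:8](c2c(F)c(F)c(F)c(F)c2F)[C@H:7]2O[C@@H:5]1[CH:2]=[CH:3]2>>COC(=O)[C:9]#[C:8]c1c(F)c(F)c(F)c(F)c1F.o1[cH:7][cH:3][cH:2][cH:5]1`

The step drawn here, read from left to right, is a retro-Diels-Alder loss of an alkyne from a 7-oxanorbornadiene to a furan.

Reading the left side: C8 and C9 share the double bond of the bicycle. C8 carries the pentafluorophenyl group, and C9 carries the ester group, a methyl ester attached through its carbonyl carbon. C7 and C5 are the bridgeheads, tied to each other by the oxygen bridge and also through C3 and C2, which share the other double bond. C7-C8 and C5-C9 are the two bonds that break. On the right, C9-C8 is drawn as a triple bond between the ester group and the pentafluorophenyl group, while C7, C3, C2 and C5 stand with the oxygen in the furan. Keep the two ends apart in what comes next: C7-C8 belongs to the pentafluorophenyl end, C5-C9 to the ester end.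

The forecaster reasoned that the release of furan from the bicyclic skeleton would be a strong driving force. It expected a barrier that moderate heating could pass. The forecaster argued that the two breaking bonds would be unequal. It reasoned that the ester group should stabilise charge or radical character at C9 better than the pentafluorophenyl group could at C8. It expected C5-C9 to be the longer bond at the transition state, with C7-C8 the shorter of the two. The forecaster concluded that the transition state should sit in the middle of the path, with each bond partway broken.

Three things to check, then: the height, the two lengths, and the position of the transition state.

Energy comes first, and the convention needs fixing: barriers are counted from the minimum at the reactant end of the path; unless something else is named they are given in enthalpy, in the gas phase, at PBE0-D3(BJ)/def2-SVP//B3LYP-D3(BJ)/def2-SVP. What does a continuum medium do to the climb? Going from the gas phase to the SMD (solvation model based on density) continuum model of acetonitrile at B3LYP-D3(BJ)/def2-SVP, in electronic energy, moves the barrier, counted from the reactant at its lowest located minimum, by 0.4 kcal/mol, which counts as about the same. Going from the gas phase to the SMD (solvation model based on density) continuum model of toluene at B3LYP-D3(BJ)/def2-SVP, in electronic energy, moves the barrier, counted from the reactant at its lowest located minimum, by 0.4 kcal/mol, which counts as about the same. Now the height itself: on the geometries optimised at B3LYP-D3(BJ)/def2-SVP, the saddle point's and those of the minima on both sides, the barrier in enthalpy above the minimum at the reactant end of the path in the gas phase comes to 33.5 kcal/mol at B3LYP-D3(BJ)/def2-SVP, 34.7 kcal/mol at B3LYP-D3(BJ)/6-31G(d), 31.7 kcal/mol at B3LYP-D3(BJ)/def2-TZVP, 40.5 kcal/mol at ωB97X-D/6-311+G(d,p) and 39.2 kcal/mol at PBE0-D3(BJ)/def2-SVP. The blind forecast of 27.0 kcal/mol for the barrier in enthalpy above the minimum at the reactant end of the path at PBE0-D3(BJ)/def2-SVP//B3LYP-D3(BJ)/def2-SVP in the gas phase lies 12.2 kcal/mol under the calculated value.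

On to the geometry, at the ester end. The optimised structure has C5-C9 at 1.55 Å at the reactant end of the path and C5-C9 at 2.03 Å at the transition state. The forecast of 2.22 Å for C5-C9 is 0.19 Å longer than the calculated value.

At the pentafluorophenyl end, the calculation has C7-C8 at 1.56 Å at the reactant end of the path and C7-C8 at 2.38 Å at the transition state. The forecast of 2.12 Å for C7-C8 is 0.26 Å shorter than the calculated value. Side by side, C5-C9 at the transition state, 2.03 Å, is shorter than C7-C8, 2.38 Å. The blind forecast that C5-C9 would be the longer of the two does not hold.

That leaves the question of where on the path the saddle point sits, and for it the bond orders are needed: the charges are IAO charges and the bond orders are of Wiberg's kind, in the IAO basis, at B3LYP-D3(BJ)/def2-SVP. The two breaking bonds come with a bond order of 0.28 for C7-C8 at the transition state and a bond order of 0.43 for C5-C9. Around the emerging furan ring the saddle point has a bond order of 1.36 for C7-C3, a bond order of 1.28 for C2-C5 and a bond order of 1.52 for C3-C2. Between the two alkyne carbons stands a bond order of 2.23 for C9-C8. Along the path the bonds change in one stage. C7-C8 stands at 70% of its change in bond order at the transition state, and C5-C9 stands at 55% of its change in bond order. The two breaking bonds have made 63% of their change in bond order on average. The blind forecast that the transition state would be central does not hold: this is a late transition state.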